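`C/[C:7](=[CH:1]/[C:3](c1cccc(F)c1)=[O:4])[O:5][CH:9]=O`

What stands on the reacting atoms, as drawn? On the left, C7 carries a methyl group and the oxygen O5, and O5 carries the formyl carbon C9. C3 carries a meta-fluorophenyl ring and the carbonyl oxygen O4. C1 bears a single hydrogen and links C7 to C3. The formyl carbon C9 also bears a hydrogen and a doubly bonded oxygen of its own, and that oxygen has no label among the reacting atoms. The reaction as drawn is `C/[C:7](=[CH:1]/[C:3](c1cccc(F)c1)=[O:4])[O:5][CH:9]=O>>C[C:7](/[CH:1]=[C:3](/c1cccc(F)c1)[O:4][CH:9]=O)=[O:5]`. As drawn, from left to right, this step is a 1,5-shift of an acyl group between the two oxygens of an enol ester of a 1,3-dicarbonyl compound.

Which bonds must change to get from left to right? O4-C9 forms and O5-C9 breaks. C3-C1 rises to a double bond and C7-O5 rises to a double bond. O4-C3 drops to a single bond and C1-C7 drops to a single bond.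

What can be guessed before any number is at hand? From these structures one would expect the formyl group to migrate from O5 to O4 across the bridge of C7, C1 and C3. One would expect O4 to add to C9 and O5 to release it. The forecaster expected one concerted event with no intermediate. The forecaster judged that the aryl ring would stabilise the new enol ester double bond by conjugation. The forecaster concluded that the two ends of the path should lie close in energy, and it reasoned that this would keep the transition state near the middle. The forecaster thought that the accessible formyl carbon would take something off the barrier, and it argued that no strong donor would lower it much further. The forecaster reasoned that O4-C9 would change before O5-C9, since bonding at C9 would weaken the old ester bond.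

Each of these claims needs a number from the path itself. The path can be followed by the lengths and bond orders of O4-C9 and O5-C9: by bond order is meant the Wiberg bond order in the IAO basis. Energies need their convention too: barriers are counted from the minimum at the reactant end of the path; unless something else is named they are given in electronic energy, in the gas phase, at B3LYP-D3(BJ)/def2-SVP.

Near the reactant end, the thing to ask is how far C9 stands from each of the two oxygens and what each bond is worth. In the calculation, at 1% of the stretch of the path in which the bonds change the electronic energy at B3LYP-D3(BJ)/def2-SVP in the gas phase is 1.6 kcal/mol above the minimum at the reactant end of the path, with O4-C9 at 2.35 Å (bond order 0.07), O5-C9 at 1.39 Å (0.95).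

Next comes the height. How much energy does the top of the path demand? The calculation gives a barrier in electronic energy above the minimum at the reactant end of the path at B3LYP-D3(BJ)/def2-SVP in the gas phase that comes to 10.4 kcal/mol. Right beside it stands a barrier in electronic energy above the minimum at the reactant end of the path at ωB97M-V/def2-TZVP//B3LYP-D3(BJ)/def2-SVP in the gas phase that comes to 11.6 kcal/mol. On the height of the climb: the blind forecast of 28.0 kcal/mol for the barrier in electronic energy above the minimum at the reactant end of the path at B3LYP-D3(BJ)/def2-SVP in the gas phase was 17.6 kcal/mol too high.

How many stages does the path run through? The blind forecast that the path would run in one stage holds: the path has a single stage.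

Where does the top lie, counted along the stretch? The transition state lies at 53% of the stretch of the path in which the bonds change. A sceptic wants to see the atoms at that place. What do the two bonds at C9 look like there? In the computed structure, at 53% of the stretch of the path in which the bonds change the electronic energy at B3LYP-D3(BJ)/def2-SVP in the gas phase is 10.4 kcal/mol above the minimum at the reactant end of the path, with O4-C9 at 1.67 Å (bond order 0.54), O5-C9 at 1.68 Å (0.53). How far have the bond changes come by that place, judged as a whole? The blind forecast that the transition state would be central holds: judged by how far the bond changes have come, the transition state is central.

Do the two carbon-oxygen bonds change together, or one after the other? O4-C9 and O5-C9 are about equally far along at the transition state. By the calculation's count, O4-C9 is half changed at 52% of the stretch of the path in which the bonds change. For the bond that breaks, O5-C9 is half changed at 54% of that stretch. On the sequence of the two, the blind forecast that O4-C9 would change before O5-C9 along the path stays open: the calculation does not settle it.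

One place remains to be inspected: the close of the stretch, on the far side of the top. What has become of the two distances from C9? On the computed path, at 99% of the stretch of the path in which the bonds change the electronic energy at B3LYP-D3(BJ)/def2-SVP in the gas phase is 2.0 kcal/mol above the minimum at the reactant end of the path, with O4-C9 at 1.40 Å (bond order 0.93), O5-C9 at 2.34 Å (0.07). For the step, the calculation arrives at a reaction energy of 0.4 kcal/mol in electronic energy between the minima at the two ends of the path at B3LYP-D3(BJ)/def2-SVP in the gas phase.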